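Note to self, on what "the barrier" means for one saddle point.

Two bonds have to form in `CC(=O)[C:9]#[N+:5][S-:6].FC(F)(F)[N:4]=[CH2:2]>>CC(=O)[C:9]1=[N:5][S:6][N:4](C(F)(F)F)[CH2:2]1`: C9-C2 and S6-N4. Nothing breaks outright. Instead, C2-N4 drops to a single bond, and C9-N5, drawn triple on the left, is drawn double on the right.

Reading the left side: `CC(=O)[C:9]#[N+:5][S-:6]` carries an acetyl group on C9, a formal plus on N5 and a formal minus on S6, and the chain of C9, N5 and S6 is the three-atom unit. The other molecule, `[CH2:2]=[N:4]C(F)(F)F`, brings C2, a methylene end, double-bonded to N4, which carries the trifluoromethyl group. The pairing as drawn joins C2 to C9 and N4 to S6. On the right, both formal charges are gone, and N5 stays bonded to the sulfur. The product is a five-membered ring holding one sulfur, two nitrogens and two carbons.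

The step drawn here, read from left to right, is a 1,3-dipolar cycloaddition of a nitrile sulfide to an imine. This way round is one of two ways in which these two partners could add; calculation alone does not settle which way such partners take in an experiment.

Questions to keep open for the numbers. How high is the saddle point above the starting molecules? Is that one number, once the level of theory changes on identical geometries? How far does each change of level move it? And where does the step end?

The convention needs pinning down before I quote anything: unless something else is named, an energy here is an electronic energy at ωB97M-V/def2-TZVP on geometries from B3LYP-D3(BJ)/def2-SVP in the gas phase and a barrier is counted from the separated molecules. With that settled, the calculation arrives at a barrier of 8.3 kcal/mol at ωB97M-V/def2-TZVP//B3LYP-D3(BJ)/def2-SVP in the gas phase, in electronic energy, above the separated molecules.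

Now keep the saddle point and its geometries, and change the level. Side by side, on the geometries optimised at B3LYP-D3(BJ)/def2-SVP, the saddle point's and those of the minima on both sides, the barrier in electronic energy above the separated molecules in the gas phase comes to 3.1 kcal/mol at B3LYP-D3(BJ)/def2-SVP, 10.8 kcal/mol at B3LYP/6-31G(d), 3.6 kcal/mol at B3LYP-D3(BJ)/6-31G(d), 6.2 kcal/mol at B3LYP-D3(BJ)/def2-TZVP and 8.3 kcal/mol at ωB97M-V/def2-TZVP.

Each shift is worth writing down against the level that produced the geometries. Every swap touches the energy evaluation and leaves the structures alone. For the first swap, in electronic energy in the gas phase, the change from B3LYP-D3(BJ)/def2-SVP to B3LYP/6-31G(d)//B3LYP-D3(BJ)/def2-SVP raises the barrier, counted from the separated molecules, by 7.7 kcal/mol. For the second swap, in electronic energy in the gas phase, the change from B3LYP-D3(BJ)/def2-SVP to B3LYP-D3(BJ)/6-31G(d)//B3LYP-D3(BJ)/def2-SVP moves the barrier, counted from the separated molecules, by 0.5 kcal/mol: the two values count as about the same. For the third swap, in electronic energy in the gas phase, the change from B3LYP-D3(BJ)/def2-SVP to B3LYP-D3(BJ)/def2-TZVP//B3LYP-D3(BJ)/def2-SVP raises the barrier, counted from the separated molecules, by 3.1 kcal/mol.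

That leaves the last question, the two ends of the path. The step has a -29.4 kcal/mol reaction energy at B3LYP-D3(BJ)/def2-SVP in the gas phase, in electronic energy, between the minima at the two ends of the path. The path shows a -42.0 kcal/mol reaction energy at ωB97M-V/def2-TZVP//B3LYP-D3(BJ)/def2-SVP in the gas phase, in electronic energy, between the minima at the two ends of the path.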